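`C[C:3](=[O:1])[C:5](CC#N)=[C:6]=[O:8].FC(F)(F)[CH:9]=[O:10]>>C[C:3]1=[C:5](CC#N)[C:6](=[O:8])[O:10][C@@H:9](C(F)(F)F)[O:1]1`

`C[C:3](=[O:1])[C:5](C1CCCC1)=[C:6]=[O:8].FC(F)(F)[CH:9]=[O:10]>>C[C:3]1=[C:5](C2CCCC2)[C:6](=[O:8])[O:10][C@H:9](C(F)(F)F)[O:1]1`

One class holds both reactions shown: taken from left to right as drawn, either one is a [4+2] cycloaddition of an alpha-oxoketene with a carbonyl compound to a 1,3-dioxin-4-one.

The cyanomethyl member and the cyclopentyl member share one molecule on the left-hand side, the aldehyde `[O:10]=[CH:9]C(F)(F)F`, in which C9 carries a hydrogen, a trifluoromethyl group and a double bond to O10. The second molecule on that side is `C[C:3](=[O:1])[C:5](=[C:6]=[O:8])CC#N` in the cyanomethyl member and `C[C:3](=[O:1])[C:5](=[C:6]=[O:8])C1CCCC1` in the cyclopentyl member. It is an open chain: C3 carries a methyl group and a double bond to O1 and is joined to C5, and a ketene unit runs from C5 through C6 to O8. The right-hand side of each reaction is one molecule with a six-membered ring, `C[C:3]1=[C:5](CC#N)[C:6](=[O:8])[O:10][C@@H:9](C(F)(F)F)[O:1]1` for the cyanomethyl member and `C[C:3]1=[C:5](C2CCCC2)[C:6](=[O:8])[O:10][C@H:9](C(F)(F)F)[O:1]1` for the cyclopentyl member. That ring runs through O1, C3, C5, C6, O10 and C9. Two bonds are new on the right-hand side: O1-C9 and C6-O10. No pair of atoms joined on the left-hand side is parted on the right-hand side. What is gone are double bonds: O1-C3, C5-C6 and C9-O10 each drops to a single bond, and C3-C5 rises to a double bond. The one group that is changed is a cyanomethyl group in the cyanomethyl member and a cyclopentyl group in the cyclopentyl member. On the left-hand side it stands on the ketene carbon C5, and on the right-hand side on the ring carbon C5. Its atom C5 is thus an atom whose bonds change, C3-C5 and C5-C6, and it lies next to C6, the carbon end of the new bond C6-O10.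

The same structures, those optimised in the gas phase, are used in both media; right-hand side less left-hand side, taken between the separate, relaxed molecules of the two sides: that is either member's reaction energy; what is compared throughout is the electronic reaction energy at B3LYP-D3(BJ)/def2-SVP; lower means more negative or less positive, and a lower member is named only where the two differ by more than 1.0 kcal/mol. The cyanomethyl member's reaction energy in the gas phase amounts to -37.5 kcal/mol, the cyclopentyl member's to -36.4 kcal/mol: a difference of 1.1 kcal/mol, and the cyanomethyl member lies lower. In a conductor-like polarizable continuum model of toluene the cyanomethyl member shows a reaction energy of -36.6 kcal/mol, the cyclopentyl member one of -35.6 kcal/mol; the two differ by 1.0 kcal/mol: too close to call. The difference, the cyclopentyl member's reaction energy less the cyanomethyl member's, is itself a reaction energy: that of a formal exchange, the cyclopentyl member's reaction run forwards and the cyanomethyl member's run backwards. As the medium changes, the cyanomethyl member's reaction energy shifts by +0.9 kcal/mol, the cyclopentyl member's by +0.8 kcal/mol; that takes the difference from +1.1 kcal/mol to +1.0 kcal/mol: a change of 0.1 kcal/mol. From 468 reactions of this class 824 pairs were formed and counted: 0.3 kcal/mol is the median size of a difference's change, 0.9 kcal/mol that of a reaction energy's shift; in eight pairs out of ten the change is 0.6 kcal/mol or less; for the 551 pairs that can be ranked in the gas phase, the ranking in the conductor-like model of toluene is the same in 524, reversed in none and too close to call in 27; this pair is part of that count. Looking ahead to the next pair of this class, carry the difference in the gas phase over unchanged; eight times out of ten the difference in the conductor-like model of toluene lies within 0.6 kcal/mol of that; the lower member stays the lower in 524 of 551 pairs that can be ranked; single reaction energies are shifted at least twice as much, 0.9 kcal/mol against 0.3 kcal/mol in the median; the accuracy of the continuum model is not what these counts test. For this pair the rule is off by 0.1 kcal/mol, a miss within the 0.6 kcal/mol that covers eight pairs in ten; and a ranking is possible in the gas phase (the cyanomethyl member lower) but not in the conductor-like model of toluene.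

How often such an estimate holds was counted on some computed cases of the class; for further cases it may hold less often.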